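Look at the groups in `O=[N+]([O-])/[CH:8]=[CH:1]/[CH:4]=[CH2:7].C/[CH:2]=[CH:9]/C=O>>C[C@H:2]1[C@H:8]([N+](=O)[O-])[CH:1]=[CH:4][CH2:7][C@@H:9]1C=O`. C8 carries a nitro group, and C7 is a bare methylene end. On the other partner, C2 carries a methyl group and C9 carries a formyl group. The step drawn here, read from left to right, is a Diels-Alder reaction. Which bonds do you have to make? C7-C9 and C8-C2 form, and a six-membered ring closes. C1-C8, C7-C4 and C9-C2 each drop to a single bond, and C4-C1 rises to a double bond.

How high should the barrier be? The forecaster reasoned that both pi systems were drained by their groups. It expected a wide frontier orbital gap and weak stabilisation in the transition state. It thought that two substituted termini meeting at C8-C2 would add to the cost. The forecaster concluded that the barrier would lie above that of the unsubstituted parent. The forecaster reasoned that two pi bonds becoming two sigma bonds would release plenty of energy. It expected the nitro group and the formyl group to lose their conjugation. It thought that three adjacent substituents on the new ring would temper the value.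

Now to the calculation. The setting, unless another is named: electronic energy, ωB97M-V/def2-TZVP//B3LYP-D3(BJ)/def2-SVP, the gas phase, with a barrier measured from the separated molecules. How high is the climb? You get an 18.6 kcal/mol barrier in electronic energy above the separated molecules at ωB97M-V/def2-TZVP//B3LYP-D3(BJ)/def2-SVP in the gas phase. The blind forecast of 30.0 kcal/mol for the barrier in electronic energy above the separated molecules at ωB97M-V/def2-TZVP//B3LYP-D3(BJ)/def2-SVP in the gas phase came out 11.4 kcal/mol too high.

Now go through the kinds of energy, starting from that bare electronic energy. With zero-point energy in the count you have a 20.7 kcal/mol barrier in electronic energy with zero-point energy above the separated molecules at ωB97M-V/def2-TZVP//B3LYP-D3(BJ)/def2-SVP in the gas phase. Enthalpy brings a 19.7 kcal/mol barrier in enthalpy above the separated molecules at ωB97M-V/def2-TZVP//B3LYP-D3(BJ)/def2-SVP in the gas phase. What about free energy? The harmonic treatment gives a 34.5 kcal/mol barrier in free energy (harmonic, 1 atm) above the separated molecules at ωB97M-V/def2-TZVP//B3LYP-D3(BJ)/def2-SVP in the gas phase. Treat the low modes after Grimme and you reach a 34.9 kcal/mol barrier in free energy (low modes after Grimme, 1 atm) above the separated molecules at ωB97M-V/def2-TZVP//B3LYP-D3(BJ)/def2-SVP in the gas phase. The standard state names the pressure or concentration at which a molecule is counted, and for dissolved molecules that reference is a fixed concentration. On that footing the harmonic treatment comes to a 32.7 kcal/mol barrier in free energy (harmonic, 1 M) above the separated molecules at ωB97M-V/def2-TZVP//B3LYP-D3(BJ)/def2-SVP in the gas phase. The Grimme treatment comes to a 33.0 kcal/mol barrier in free energy (low modes after Grimme, 1 M) above the separated molecules at ωB97M-V/def2-TZVP//B3LYP-D3(BJ)/def2-SVP in the gas phase.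

From where do you count? Every number so far starts from the separated molecules. Start from the complex of the two partners and the same saddle point stands at a 21.4 kcal/mol barrier in electronic energy above the complex of the two partners at ωB97M-V/def2-TZVP//B3LYP-D3(BJ)/def2-SVP in the gas phase. With the low modes after Grimme, that zero gives a 25.1 kcal/mol barrier in free energy (low modes after Grimme, 1 atm) above the complex of the two partners at ωB97M-V/def2-TZVP//B3LYP-D3(BJ)/def2-SVP in the gas phase. How far apart do the two zeros lie? Counted from the complex of the two partners the barrier in electronic energy at B3LYP-D3(BJ)/def2-SVP in the gas phase is 5.7 kcal/mol higher than counted from the separated molecules. Keep basis-set superposition in mind: with a double-zeta basis, partners that sit close use each other's basis functions, so the complex and the saddle point both come out a few kcal/mol too low relative to the separated molecules.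

Where does the step lead? The path ends with a -35.8 kcal/mol reaction energy in electronic energy between the minima at the two ends of the path at ωB97M-V/def2-TZVP//B3LYP-D3(BJ)/def2-SVP in the gas phase. You also meet a -30.3 kcal/mol reaction energy in electronic energy between the minima at the two ends of the path at B3LYP-D3(BJ)/def2-SVP in the gas phase. The calculation has a -42.5 kcal/mol reaction energy in electronic energy between the separate, relaxed molecules of the two sides at ωB97M-V/def2-TZVP//B3LYP-D3(BJ)/def2-SVP in the gas phase. The blind forecast of -33.0 kcal/mol for the reaction energy in electronic energy between the separate, relaxed molecules of the two sides at ωB97M-V/def2-TZVP//B3LYP-D3(BJ)/def2-SVP in the gas phase came out 9.5 kcal/mol too high.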